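`Cl[C:5]#[N+:9][N-:2]c1ccccc1.O=C[CH:7]=[CH2:8]`

Look first at what sits on the reacting atoms. The nitrile imine `Cl[C:5]#[N+:9][N-:2]c1ccccc1` is the same in all four reactions. Its carbon end, C5, carries a chlorine, its nitrogen end, N2, carries a phenyl ring, and N9 stands between them with no group of its own. Its partner is an alkene with two different ends: C8 is a bare methylene, and C7 bears the group that varies. That group is formyl in `[CH2:8]=[CH:7]C=O`, methoxy in `C=COC`, nitro in `C=C[N+](=O)[O-]` and methyl in `C=CC`.

In every case two bonds form, C5-C8 and N2-C7. The carbon-carbon double bond C8-C7 drops to a single bond, and the triple bond C5-N9 drops to a double bond. The product ring has five atoms as drawn, with chlorine on C5, phenyl on N2 and the varied group on C7, as in `CO[C@H]1CC(Cl)=NN1c1ccccc1`. So the varied group sits directly on a reacting atom in all four.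

Drawn side by side, the four fall into two pairs. Formyl and nitro both join C7 through an atom that carries a multiple bond to oxygen: carbon in the formyl group, nitrogen in the nitro group. Methoxy and methyl have no such bond: methoxy joins C7 through oxygen, methyl through a carbon with three hydrogens.

What would one expect from these drawings alone? The forecaster reasoned that the nitrile imine would act chiefly as the nucleophile, giving electrons into the alkene. It reasoned that C7 would take on some carbanion character. The forecaster expected that strong conjugating acceptors on C7 would give the lowest barriers. The nitro group should sit lowest as the strongest acceptor, and the formyl group should come second as a weaker one. The forecaster expected that the methoxy and methyl members would lack this pull. The methoxy group was thought to help modestly through its oxygen lone pair. The methyl group should offer only weak donation, and it should have the highest barrier.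

Now to the calculation. Throughout, energies are given in electronic energy at ωB97M-V/def2-TZVP//B3LYP-D3(BJ)/def2-SVP in the gas phase, unless something else is named, and a barrier is counted from the separated molecules. The four barriers come next. The blind forecast that the barriers would rise in the order the nitro member, the formyl member, the methoxy member and the methyl member holds as far as the calculation tells them apart: in rising order of the barrier in electronic energy above the separated molecules at ωB97M-V/def2-TZVP//B3LYP-D3(BJ)/def2-SVP in the gas phase: the nitro member, -3.5 kcal/mol; the formyl member, -1.2 kcal/mol; the methyl member, 3.4 kcal/mol, and the methoxy member, 3.8 kcal/mol, about the same. That leaves a range of 7.3 kcal/mol between the lowest and the highest value of the barrier in electronic energy above the separated molecules at ωB97M-V/def2-TZVP//B3LYP-D3(BJ)/def2-SVP in the gas phase in the series.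

What else changes from partner to partner? Take the energy of the whole ring closure first. In rising order of the reaction energy in electronic energy between the separate, relaxed molecules of the two sides at ωB97M-V/def2-TZVP//B3LYP-D3(BJ)/def2-SVP in the gas phase: the nitro member, -78.1 kcal/mol, and the methoxy member, -77.5 kcal/mol, and the methyl member, -77.1 kcal/mol, about the same; the formyl member, -73.0 kcal/mol.

Now the saddle point itself, where the bond orders are of Wiberg's kind, in the IAO basis and the charges are IAO charges, at B3LYP-D3(BJ)/def2-SVP. The transition state is early in all four members. The two forming bonds have made 13% of their change in bond order on average at the transition state of the formyl member, and the two forming bonds have made 16% of their change in bond order on average at the transition state of the methoxy member. For the other two, the two forming bonds have made 10% of their change in bond order on average at the transition state of the nitro member, and the two forming bonds have made 17% of their change in bond order on average at the transition state of the methyl member.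

The new carbon-carbon bond can also be read as a plain distance. The optimised structures have C5-C8 measuring 2.41 Å at the transition state of the formyl member and C5-C8 measuring 2.41 Å at the transition state of the methoxy member. Beside them stand C5-C8 measuring 2.44 Å at the transition state of the nitro member and C5-C8 measuring 2.38 Å at the transition state of the methyl member.

How evenly do the two new bonds change? In rising order of the synchronicity at the transition state: the nitro member, 0.59; the formyl member, 0.69; the methoxy member, 0.76; the methyl member, 0.83.

Charges are the remaining thing to compare, starting at the nitrogen end of the nitrile imine. The calculation has -0.15 e on N2 at the transition state of the formyl member and -0.19 e on N2 at the transition state of the methoxy member. Next to these come -0.16 e on N2 at the transition state of the nitro member and -0.18 e on N2 at the transition state of the methyl member.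

Then the bare methylene end of the alkene. In rising order of the charge on C8 at the transition state: the methoxy member, -0.38 e; the methyl member, -0.30 e; the formyl member, -0.25 e, and the nitro member, -0.25 e, about the same.

Does the charge on C8 go along with the barrier?

Among the four members, in every pair that differs in both, the lower barrier in electronic energy above the separated molecules at ωB97M-V/def2-TZVP//B3LYP-D3(BJ)/def2-SVP in the gas phase goes with the less negative charge on C8 at the transition state; in one further pair the barrier differs though that charge does not.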